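`CC[O:9][C@:6]1(CC(=O)OC)[N:7]=[N:2]1`

C6-N7 and C6-N2 are the bonds to name in `CC[O:9][C@:6]1(CC(=O)OC)[N:7]=[N:2]1>>CC[O:9][C:6]CC(=O)OC.[N:7]#[N:2]`.

The step drawn here, read from left to right, is a loss of dinitrogen from a diazirine to a carbene.

What happens to those two? Both break, and the right-hand side draws no new bond between atoms that were apart.

What is the reactant? It holds a three-membered ring of C6, N7 and N2, closed by those two bonds and by a double bond between N7 and N2. C6 is the one carbon of this ring. It carries two substituents: an ethoxy group, bound through O9, and a methylene group that links C6 to the carbonyl carbon of a methyl ester.

What are the products? There are two molecules. N7 and N2 leave as dinitrogen, in which N7-N2 is drawn as a triple bond. In the other product, C6 has two neighbours, O9 and the methylene carbon, and it is the carbene carbon.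

Every barrier here is an electronic energy at B3LYP-D3(BJ)/def2-SVP; nothing was optimised in a solvent model: the gas-phase geometries are kept, and the energy in such a model is computed on them as they are; a barrier is counted from the reactant at its lowest located minimum.

In a conductor-like polarizable continuum model of acetonitrile this step's barrier is 27.3 kcal/mol; in the SMD (solvation model based on density) continuum model of acetonitrile it is 27.5 kcal/mol: the change of model shifts the barrier by +0.2 kcal/mol.

Among the steps counted for the class, 105 in all, the shift of the barrier has +0.6 kcal/mol as its median and +0.1 kcal/mol to +1.0 kcal/mol as the span of eight in ten; this step, itself counted, lies within that span.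

Should a further step of the class come up, the barrier in the SMD model of acetonitrile is estimated as the one in the conductor-like model of acetonitrile plus 0.6 kcal/mol; that estimate has a margin of 0.5 kcal/mol, the span's greatest distance from the median; no error of a continuum model is in that margin, only the spread of the shift; with 0.5 kcal/mol of margin on 0.6 kcal/mol, eight cases of ten share the sign of the shift, while its size runs from +0.1 kcal/mol to +1.0 kcal/mol.

For the step at hand, 27.3 kcal/mol plus 0.6 kcal/mol gives 27.9 kcal/mol; computed in the SMD model of acetonitrile, the barrier is 27.5 kcal/mol, so that 0.4 kcal/mol lies between the two, inside the margin; without the 0.6 kcal/mol of the rule the gap is 0.2 kcal/mol, the smaller of the two: here the 0.6 kcal/mol takes the estimate further off.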